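`C[C:6](=[CH2:3])[C:8](F)=[CH2:2].C/[N:7]=[CH:9]/c1ccoc1`

The ring to watch at the saddle point holds six reacting atoms, C2, C8, C6, C3, C9 and N7, in the step `C[C:6](=[CH2:3])[C:8](F)=[CH2:2].C/[N:7]=[CH:9]/c1ccoc1>>C[C:6]1=[C:8](F)[CH2:2][N:7](C)[C@H:9](c2ccoc2)[CH2:3]1`.

As drawn, from left to right, this step is a hetero-Diels-Alder reaction of a diene with a heterodienophile.

I start with what the drawing gives me. The diene `[CH2:3]=[C:6](C)[C:8](=[CH2:2])F` carries a fluorine on C8 and a methyl group on C6, and its two methylene ends are C2 and C3. The heterodienophile `C/[N:7]=[CH:9]/c1ccoc1` has a methyl group on N7 and a furan ring on C9. Two bonds form, C3-C9 and C2-N7. C6-C8 rises to a double bond. C3-C6 drops to a single bond, C8-C2 drops to a single bond, and C9-N7 drops to a single bond. The product `CC1=C(F)CN(C)[C@H](c2ccoc2)C1` is a ring of six atoms, with the fluorine and the methyl group on the two carbons of its double bond.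

The saddle point and the minima on both sides were optimised at B3LYP-D3(BJ)/def2-SVP, and every other level here is a single point on those geometries. When I read a barrier, my question is the level behind the number. How high is this one at each level, and how far apart do the numbers lie?

What follows is electronic energy at B3LYP-D3(BJ)/def2-SVP in the gas phase, with each barrier counted from the separated molecules, wherever nothing else is named. The geometry's own level gives a barrier that comes to 17.6 kcal/mol in electronic energy above the separated molecules at B3LYP-D3(BJ)/def2-SVP in the gas phase. The opening single point supplies a barrier that comes to 21.6 kcal/mol in electronic energy above the separated molecules at M06-2X/6-31G(d)//B3LYP-D3(BJ)/def2-SVP in the gas phase. The same functional on another basis set gives a barrier that comes to 24.7 kcal/mol in electronic energy above the separated molecules at M06-2X/def2-TZVP//B3LYP-D3(BJ)/def2-SVP in the gas phase. A second functional on that basis set brings a barrier that comes to 25.6 kcal/mol in electronic energy above the separated molecules at ωB97X-D/def2-TZVP//B3LYP-D3(BJ)/def2-SVP in the gas phase.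

Now the far end of the path: how much energy does closing the ring release? The geometry's own level has a reaction energy that comes to -30.7 kcal/mol in electronic energy between the separate, relaxed molecules of the two sides at B3LYP-D3(BJ)/def2-SVP in the gas phase. The opening single point has a reaction energy that comes to -35.6 kcal/mol in electronic energy between the separate, relaxed molecules of the two sides at M06-2X/6-31G(d)//B3LYP-D3(BJ)/def2-SVP in the gas phase. Its partner on the other basis set has a reaction energy that comes to -30.3 kcal/mol in electronic energy between the separate, relaxed molecules of the two sides at M06-2X/def2-TZVP//B3LYP-D3(BJ)/def2-SVP in the gas phase. The second functional has a reaction energy that comes to -31.4 kcal/mol in electronic energy between the separate, relaxed molecules of the two sides at ωB97X-D/def2-TZVP//B3LYP-D3(BJ)/def2-SVP in the gas phase.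

Back to the barrier, and the gap from level to level, in the same order. Taking the opening single point, from B3LYP-D3(BJ)/def2-SVP to M06-2X/6-31G(d)//B3LYP-D3(BJ)/def2-SVP the barrier, counted from the separated molecules, rises by 4.0 kcal/mol; both barriers are in electronic energy in the gas phase. With the other basis set, from B3LYP-D3(BJ)/def2-SVP to M06-2X/def2-TZVP//B3LYP-D3(BJ)/def2-SVP the barrier, counted from the separated molecules, rises by 7.1 kcal/mol; both barriers are in electronic energy in the gas phase. For the second functional, from B3LYP-D3(BJ)/def2-SVP to ωB97X-D/def2-TZVP//B3LYP-D3(BJ)/def2-SVP the barrier, counted from the separated molecules, rises by 8.0 kcal/mol; both barriers are in electronic energy in the gas phase.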